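`CC(C)C[C@@:4]1(C)[CH:9]=[CH:6][CH2:7][S:1]1(=O)=O>>CC(C)C/[C:4](C)=[CH:9]/[CH:6]=[CH2:7].O=[S:1]=O`

`COC(OC)[C@@:4]1(C)[CH:9]=[CH:6][CH2:7][S:1]1(=O)=O>>COC(OC)/[C:4](C)=[CH:9]/[CH:6]=[CH2:7].O=[S:1]=O`

The two reactions shown share their class: either one, taken from left to right as drawn, is a cheletropic loss of sulfur dioxide from a 3-sulfolene to a diene.

The single change: the isobutyl member has an isobutyl group where the dimethoxymethyl member has a dimethoxymethyl group. The isobutyl group is attached through a methylene carbon, the dimethoxymethyl group through a carbon bearing two methoxy groups.

Left-hand side of each reaction: one molecule, a five-membered ring. In ring order the atoms are S1, C4, C9, C6 and C7, with C7 bonded back to S1. S1 carries two oxygens, C9-C6 is the ring's double bond, and C4 carries a methyl group plus the changed group.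

Right-hand side of each: two molecules, an open-chain diene and sulfur dioxide, which holds S1.

The bond changes are the same for both members. C4-S1 breaks and C7-S1 breaks. C4-C9 rises to a double bond, C6-C7 rises to a double bond, and C9-C6 drops to a single bond. No bond joins a new pair of atoms.

The changed group sits directly on C4, an atom whose bonds change, on both sides. In the ring, C4 is bonded to S1; in the diene, C4 is the chain end doubly bonded to C9.

A reaction energy is, for both members, the difference between the separate, relaxed molecules of the two sides, left-hand side subtracted from right-hand side; a difference of 1.0 kcal/mol or less is too close to call; above that, the lower reaction energy is the more negative or less positive one; reactants and products keep their gas-phase structures, and the solvent model is applied to these in a single-point calculation; neither the kind of energy nor the level changes: each number is an electronic reaction energy at B3LYP-D3(BJ)/def2-SVP.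

Taken in the gas phase, the reaction energy is 9.6 kcal/mol in the isobutyl member's case and 11.0 kcal/mol in the dimethoxymethyl member's: a difference of 1.4 kcal/mol, and the isobutyl member lies lower.

In a conductor-like polarizable continuum model of toluene the isobutyl member shows a reaction energy of 10.9 kcal/mol, the dimethoxymethyl member one of 11.6 kcal/mol; the two differ by 0.7 kcal/mol: too close to call.

Subtracting the isobutyl member's reaction energy from the dimethoxymethyl member's gives the energy of a formal exchange: the dimethoxymethyl member's reaction forwards, the isobutyl member's backwards.

As the medium changes, the isobutyl member's reaction energy shifts by +1.3 kcal/mol, the dimethoxymethyl member's by +0.6 kcal/mol; the difference between the two changes by 0.7 kcal/mol, from +1.4 kcal/mol to +0.7 kcal/mol.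

In this class, where 365 pairs of 285 reactions are counted, one reaction energy shifts by 1.7 kcal/mol and a pair's difference by 0.2 kcal/mol (median sizes); in eight pairs out of ten the difference changes by 0.5 kcal/mol at most; ranking is possible in the gas phase for 269 pairs: in the conductor-like model of toluene the ranking comes out the same in 262, opposite in none, too close to call in 7; this pair is part of that count.

If a further pair from the class is to be judged, the difference in the conductor-like model of toluene can be put equal to the one in the gas phase, a rule that is off by 0.5 kcal/mol or less eight times out of ten; the ranking is kept in 262 of 269 ranked pairs; single reaction energies are shifted at least twice as much, 1.7 kcal/mol against 0.2 kcal/mol in the median; the 0.5 kcal/mol reflects how the differences scatter, not how accurate the continuum model is.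

This pair: a change of 0.7 kcal/mol in the difference, outside the 0.5 kcal/mol that covers eight pairs in ten; in the gas phase the lower reaction energy belongs to the isobutyl member; in the conductor-like model of toluene the call is too close.

How often such an estimate holds was counted on some computed cases of the class; for further cases it may hold less often.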